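I take the step as drawn: `o1[cH:4][cH:3][cH:7][cH:8]1.FC(F)(F)/[N:5]=[CH:9]/c1ccccc1>>FC(F)(F)[N:5]1[C@H:8]2O[C@H:4]([CH:3]=[CH:7]2)[C@H:9]1c1ccccc1`. The forecaster reasoned that the ring with the oxygen would be a reluctant partner. It reasoned that this ring would have to sacrifice its stabilisation in order to react.

As drawn, from left to right, this step is a hetero-Diels-Alder reaction of a diene with a heterodienophile. Partner A is `[cH:7]1[cH:3][cH:4]o[cH:8]1`, which bears C3, C4, C7 and C8, and partner B is `FC(F)(F)/[N:5]=[CH:9]/c1ccccc1`, which bears N5 and C9.

I read the atoms one by one. The oxygen of partner A is bonded to C4 and C8. The carbon chain runs from C4 through C3 and C7 to C8. Partner B has a double bond between N5 and C9. The trifluoromethyl group stands on N5. The phenyl group stands on C9. Two bonds form: C4-C9 and C8-N5. C9-N5 drops to a single bond. C3-C7 rises to a double bond. In the product the oxygen bridges C4 and C8.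

Now the forecaster's picture of the polar side. The forecaster argued that the trifluoromethyl group would pull electron density from N5 and on from C9. It reasoned that this pull would make C9 the electrophilic end of partner B. The forecaster expected the ring oxygen to push density toward C4 and C8. Those carbons should be the nucleophilic ends. The forecaster pictured the contact between C4 and C9 as the tighter one. It thought N5 would stay farther from C8, since the trifluoromethyl group would leave the nitrogen poor and its lone pair would repel partner A. The forecaster reasoned that the barrier would carry the cost to the ring and that the activation of partner B would offset it. The forecaster expected a transition state of central character.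

I open the calculation now, and I go bond by bond. I begin with the carbon-carbon contact. The optimised structure has a C4-C9 distance of 1.95 Å at the transition state. The forecast of 2.15 Å for C4-C9 came out 0.20 Å too long.

I move to the carbon-nitrogen contact. The same structure has a C8-N5 distance of 2.05 Å. The forecast of 2.55 Å for C8-N5 came out 0.50 Å too long.

Where do these two contacts end up? The path closes with a C4-C9 distance of 1.58 Å at the product end of the path and a C8-N5 distance of 1.50 Å.

Is this structure a genuine saddle point? It carries a single imaginary frequency of 519i cm-1. I look at what that mode does. Of the stretching of the two forming bonds in the imaginary mode, C4-C9 makes up 64%. The path has a single stage.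

Distances alone leave me short of a measure of bonding, so I bring one in. The bond orders are of Wiberg's kind, in the IAO basis and the charges are IAO charges, at B3LYP-D3(BJ)/def2-SVP. At the transition state I read C4-C9 with a bond order of 0.54 at the transition state and C8-N5 with a bond order of 0.40. C4-C9 stands at 59% of its change in bond order, and C8-N5 stands at 44% of its change in bond order. On average the two forming bonds stand at 51% of their change in bond order. The two new bonds also give a synchronicity of 0.86 at the transition state. The blind forecast that the transition state would be central holds: the saddle point is central.

I check the old bonds as well. The carbon chain of partner A has C3-C7 with a bond order of 1.60 at the transition state, C4-C3 with a bond order of 1.22 and C7-C8 with a bond order of 1.24. Partner B keeps C9-N5 with a bond order of 1.29.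

Then the orbitals of the two separate partners. The calculation places the HOMO of partner A at -6.4 eV at B3LYP-D3(BJ)/def2-SVP and the LUMO of partner B at -2.2 eV at B3LYP-D3(BJ)/def2-SVP. The gap from the HOMO of partner B to the LUMO of partner A at B3LYP-D3(BJ)/def2-SVP, 7.6 eV, is larger than the gap from the HOMO of partner A to the LUMO of partner B at B3LYP-D3(BJ)/def2-SVP, 4.1 eV.

One question remains: how much energy does all this take? Unless something else is named, an energy here is an electronic energy at ωB97M-V/def2-TZVP on geometries from B3LYP-D3(BJ)/def2-SVP in the gas phase and a barrier is counted from the separated molecules. For the step as a whole I note a reaction energy that comes to -2.6 kcal/mol between the separate, relaxed molecules of the two sides, in electronic energy at ωB97M-V/def2-TZVP//B3LYP-D3(BJ)/def2-SVP in the gas phase. For the climb to the transition state I find a barrier that comes to 22.1 kcal/mol above the separated molecules, in electronic energy at ωB97M-V/def2-TZVP//B3LYP-D3(BJ)/def2-SVP in the gas phase. The blind forecast of 23.0 kcal/mol for the barrier in electronic energy above the separated molecules at ωB97M-V/def2-TZVP//B3LYP-D3(BJ)/def2-SVP in the gas phase came out 0.9 kcal/mol too high, which counts as a hit.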